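`c1cc([C+]([CH:9]=[CH2:6])[CH:3]=[CH2:5])co1>>c1cc(C2=[CH:3][CH2:5][CH2:6][CH+:9]2)co1` and `CC(C)(C)[C+]([CH:9]=[CH2:6])[CH:3]=[CH2:5]>>CC(C)(C)C1=[CH:3][CH2:5][CH2:6][CH+:9]1`.

The two reactions shown share their class: either one, taken from left to right as drawn, is a 4 pi electrocyclic ring closure of a pentadienyl cation.

The 3-furyl member and the tert-butyl member are built on one carbon chain, running C5, C3, an unlabelled central carbon, C9, C6. On the left-hand side of each, C3-C5 and C6-C9 are drawn as double bonds at the two ends of that chain, the central carbon between them carries the positive charge, and C5 and C6 are unbonded to each other. On the right-hand side of each, a new single bond C5-C6 closes the chain. C3-C5 drops to a single bond, and C6-C9 drops to a single bond. The right-hand side of each member holds a ring of five carbon atoms. A double bond joins the central carbon to C3, where the left-hand side has a single bond, and the positive charge is drawn on C9. No connection between two atoms is lost. The one group that is changed is the substituent on the central carbon: a furan ring, attached through a carbon that is not bonded to its oxygen, in the 3-furyl member, and a carbon bearing three methyl groups in the tert-butyl member. On both sides that group sits on the central carbon, itself an atom whose bonds change, next to C3 and C9 and further off from C5 and C6.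

The same structures, those optimised at B3LYP-D3(BJ)/def2-SVP, are used at both levels; right-hand side less left-hand side, taken between the reactant and the product, each at its lowest located minimum: that is either member's reaction energy; only the level changes; the reaction energies stay electronic and in the gas phase; which member has the lower, that is the more negative, reaction energy is said only for differences above 1.0 kcal/mol.

Taken at B3LYP/def2-SVP, the reaction energy is -8.1 kcal/mol in the 3-furyl member's case and -20.4 kcal/mol in the tert-butyl member's: a difference of 12.3 kcal/mol, and the tert-butyl member lies lower.

At B3LYP-D3(BJ)/def2-SVP the reaction energy of the 3-furyl member is -7.4 kcal/mol and that of the tert-butyl member -19.5 kcal/mol; the two differ by 12.1 kcal/mol, with the tert-butyl member the lower.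

The tert-butyl member's reaction energy less the 3-furyl member's equals the energy of an exchange on paper, in which the tert-butyl member's reaction runs forwards and the 3-furyl member's backwards.

From B3LYP/def2-SVP to B3LYP-D3(BJ)/def2-SVP, +0.7 kcal/mol is the shift of the 3-furyl member's reaction energy and +0.9 kcal/mol that of the tert-butyl member's; that takes the difference from -12.3 kcal/mol to -12.1 kcal/mol: a change of 0.2 kcal/mol.

In this class, where 44 pairs of 31 reactions are counted, signs aside, the median is 0.7 kcal/mol for a reaction energy's shift and 0.4 kcal/mol for a difference's change, and 0.8 kcal/mol bounds the change in eight pairs out of ten; a lower member can be named at B3LYP/def2-SVP in 42 pairs: at B3LYP-D3(BJ)/def2-SVP the same member is lower in 42, the other in none, and the call is too close in none; that count includes this pair.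

If the pair is a new one of this class, estimate the difference at B3LYP-D3(BJ)/def2-SVP by the one at B3LYP/def2-SVP; eight times out of ten the two lie within 0.8 kcal/mol; the ranking is kept in 42 of 42 ranked pairs; for a single reaction energy the median shift is 0.7 kcal/mol, above the difference's 0.4 kcal/mol yet under two times that; whether either level is right in itself, these counts do not say.

Held against that rule, this pair's difference changes by 0.2 kcal/mol, within the rule's 0.8 kcal/mol; the ranking is the same both times: the tert-butyl member lies lower at B3LYP/def2-SVP and at B3LYP-D3(BJ)/def2-SVP.

How often such an estimate holds was counted on some computed cases of the class; for further cases it may hold less often.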